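`Clc1ccc([CH:2]=[N+:5]=[N-:6])cc1.CC(=O)[C:7]#[CH:4]`

Let us take the bonds one at a time. C2-C7 forms and N6-C4 forms; no bond breaks outright. You can read this off the labelled reaction, `Clc1ccc([CH:2]=[N+:5]=[N-:6])cc1.CC(=O)[C:7]#[CH:4]>>CC(=O)[C:7]1=[CH:4][N:6]=[N:5][C@@H:2]1c1ccc(Cl)cc1`. One reactant is `Clc1ccc([CH:2]=[N+:5]=[N-:6])cc1`: C2 carries the chlorophenyl ring and a hydrogen, and it is joined to N5, which is joined to the end atom N6. As drawn, N5 has the positive formal charge and N6 the negative one. The other reactant is `CC(=O)[C:7]#[CH:4]`, where C7 bears the acetyl group and C4 is the end of the alkyne that carries a hydrogen. What else has to give way? C2-N5 drops to a single bond, and the triple bond C7-C4 is drawn as a double bond in the product `CC(=O)[C:7]1=[CH:4][N:6]=[N:5][C@@H:2]1c1ccc(Cl)cc1`. At the saddle point the reacting atoms form a ring of five atoms: C2, N5, N6, C4 and C7.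

Now you need an energy, and an energy always belongs to some level. Here is the convention for everything that comes next: the level is B3LYP-D3(BJ)/def2-SVP in the gas phase and the energies are given in electronic energy, unless something else is named; a barrier is counted from the separated molecules. The saddle point and the minima on both sides were optimised there, and every other level is a single point on those structures. How high is the barrier at each of these levels? How does the reaction energy come out? By how much does each level differ from the one that supplied the structures?

Take the barriers to begin with: with the saddle point and the minima on both sides kept as optimised at B3LYP-D3(BJ)/def2-SVP, the barrier in electronic energy above the separated molecules in the gas phase comes to 6.1 kcal/mol at B3LYP-D3(BJ)/def2-SVP, 4.5 kcal/mol at B3LYP-D3(BJ)/6-31G(d), 9.1 kcal/mol at M06-2X/6-311+G(d,p), 11.6 kcal/mol at M06-2X/def2-TZVP, 9.8 kcal/mol at ωB97M-V/def2-TZVP and 10.0 kcal/mol at ωB97X-D/6-311+G(d,p).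

Next, the reaction energies, in the same order of levels. At the level of the optimisation you find a reaction energy in electronic energy between the separate, relaxed molecules of the two sides at B3LYP-D3(BJ)/def2-SVP in the gas phase that comes to -53.1 kcal/mol. With the other basis set the calculation gives a reaction energy in electronic energy between the separate, relaxed molecules of the two sides at B3LYP-D3(BJ)/6-31G(d)//B3LYP-D3(BJ)/def2-SVP in the gas phase that comes to -56.9 kcal/mol. Then come a reaction energy in electronic energy between the separate, relaxed molecules of the two sides at M06-2X/6-311+G(d,p)//B3LYP-D3(BJ)/def2-SVP in the gas phase that comes to -53.6 kcal/mol and a reaction energy in electronic energy between the separate, relaxed molecules of the two sides at M06-2X/def2-TZVP//B3LYP-D3(BJ)/def2-SVP in the gas phase that comes to -50.7 kcal/mol. The remaining two levels yield a reaction energy in electronic energy between the separate, relaxed molecules of the two sides at ωB97M-V/def2-TZVP//B3LYP-D3(BJ)/def2-SVP in the gas phase that comes to -56.1 kcal/mol and a reaction energy in electronic energy between the separate, relaxed molecules of the two sides at ωB97X-D/6-311+G(d,p)//B3LYP-D3(BJ)/def2-SVP in the gas phase that comes to -56.6 kcal/mol.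

Which way does each barrier differ, and by how much? Going from B3LYP-D3(BJ)/def2-SVP to B3LYP-D3(BJ)/6-31G(d)//B3LYP-D3(BJ)/def2-SVP, in electronic energy in the gas phase, lowers the barrier, counted from the separated molecules, by 1.6 kcal/mol. Going from B3LYP-D3(BJ)/def2-SVP to M06-2X/6-311+G(d,p)//B3LYP-D3(BJ)/def2-SVP, in electronic energy in the gas phase, raises the barrier, counted from the separated molecules, by 3.0 kcal/mol. Going from B3LYP-D3(BJ)/def2-SVP to M06-2X/def2-TZVP//B3LYP-D3(BJ)/def2-SVP, in electronic energy in the gas phase, raises the barrier, counted from the separated molecules, by 5.5 kcal/mol. Going from B3LYP-D3(BJ)/def2-SVP to ωB97M-V/def2-TZVP//B3LYP-D3(BJ)/def2-SVP, in electronic energy in the gas phase, raises the barrier, counted from the separated molecules, by 3.7 kcal/mol. Going from B3LYP-D3(BJ)/def2-SVP to ωB97X-D/6-311+G(d,p)//B3LYP-D3(BJ)/def2-SVP, in electronic energy in the gas phase, raises the barrier, counted from the separated molecules, by 3.9 kcal/mol.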